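Study notes, to reread later. Start at the reactant end of the path, with the two partners as drawn: `C/[N+:2]([O-:7])=[CH:1]/c1ccc(Cl)cc1` on one side and `FC(F)(F)C[C:6]#[CH:9]` on the other. Go through the left partner atom by atom. N2 carries the formal positive charge, a methyl group and O7, and O7 carries the formal negative charge. N2 is double-bonded to C1, and C1 holds one hydrogen and the chlorophenyl ring, with the chlorine para to C1. In the other partner, C6 and C9 are joined by the triple bond. C9 is the terminal carbon with its hydrogen. C6 carries the methylene group, and that methylene carries the trifluoromethyl group.

The whole step as drawn: `C/[N+:2]([O-:7])=[CH:1]/c1ccc(Cl)cc1.FC(F)(F)C[C:6]#[CH:9]>>C[N:2]1[O:7][C:6](CC(F)(F)F)=[CH:9][C@H:1]1c1ccc(Cl)cc1`. The step drawn here, read from left to right, is a 1,3-dipolar cycloaddition of a nitrone to an alkyne. Now read the two sides against each other. Two bonds form: C1-C9 and O7-C6. C1-N2 drops to a single bond. C9-C6 is triple on the left and double on the right. On the right, N2, O7, C6, C9 and C1 make up a ring of five atoms, the formal charges on N2 and O7 are gone, and C1 is a stereocentre with the aryl ring still on it. The methyl group stays on N2, and the methylene group stays on C6.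

So the drawing says which atoms end up joined. It gives neither the place of the transition state nor its height, and I want both. Bookkeeping for these notes comes here. The setting, unless another is named: electronic energy, B3LYP-D3(BJ)/def2-SVP, the gas phase, with a barrier measured from the complex of the two partners. The bond orders are of Wiberg's kind, in the IAO basis and the charges are IAO charges.

Where does the transition state lie? The transition state comes at 42% of the stretch of the path in which the bonds change. How far have the bond changes come at that point? Judged by how far the bond changes have come at the transition state, 33% on average (under 40% early, over 60% late), the transition state is early; the per cent of the stretch says where it lies on the way, which is another measure. Now look at C1, C9, O7 and C6 at the transition state: once 42% of the stretch of the path in which the bonds change lies behind, the electronic energy at B3LYP-D3(BJ)/def2-SVP in the gas phase has come to 18.9 kcal/mol above the complex of the two partners; C1-C9 measures 2.18 Å (bond order 0.34), O7-C6 measures 2.08 Å (0.32).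

How high does the saddle point stand? The calculation has an 18.9 kcal/mol barrier at B3LYP-D3(BJ)/def2-SVP in the gas phase, in electronic energy, above the complex of the two partners. Right beside it stands a 20.4 kcal/mol barrier at ωB97M-V/def2-TZVP//B3LYP-D3(BJ)/def2-SVP in the gas phase, in electronic energy, above the complex of the two partners. The path runs in one stage.

Now C1-C9 and O7-C6 once more: once 96% of the stretch of the path in which the bonds change lies behind, the electronic energy at B3LYP-D3(BJ)/def2-SVP in the gas phase has come to 22.0 kcal/mol below the complex of the two partners; C1-C9 measures 1.59 Å (bond order 0.94), O7-C6 measures 1.48 Å (0.95). At 96% of that stretch the path is not yet at its end: the energy there lies 13.8 kcal/mol above the minimum at the product end of the path. Across the step the calculation gives a reaction energy of -35.8 kcal/mol at B3LYP-D3(BJ)/def2-SVP in the gas phase, in electronic energy, between the minima at the two ends of the path.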